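`CO[C@@:9]12[CH:4]=[CH:8][C@@H:1]([O:7][C:6]1=O)[C:5](C(F)(F)F)=[CH:10]2>>CO[c:9]1[cH:4][cH:8][cH:1][c:5](C(F)(F)F)[cH:10]1.O=[C:6]=[O:7]`

`CO[C@@:9]12[CH:4]=[CH:8][C@@H:1]([O:7][C:6]1=O)[C:5](C)=[CH:10]2>>CO[c:9]1[cH:4][cH:8][cH:1][c:5](C)[cH:10]1.O=[C:6]=[O:7]`

Taken from left to right as drawn, the one reaction is a retro-Diels-Alder loss of carbon dioxide from the bicyclic adduct of a 2-pyrone and an alkyne and so is the other.

One change between the two: the group on C5 is a trifluoromethyl group in the trifluoromethyl member and a methyl group in the methyl member. The rest of the drawing is common to both. Left-hand side: one molecule, with bridgeheads C9 and C1 joined through C4 and C8, through C10 and C5, and through the carbonyl carbon C6 and O7. C9 carries the methoxy group. Right-hand side: two molecules, carbon dioxide, made of C6, O7 and the carbonyl oxygen, and a benzene ring of C9, C4, C8, C1, C5 and C10.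

Two bonds break, C9-C6 and C1-O7, and no new pair of atoms is bonded on the right. O7-C6 rises to a double bond. C9-C4, C9-C10, C8-C1 and C1-C5, single on the left, gain double-bond character as bonds of the benzene ring. C4-C8 and C10-C5, drawn double on the left, are bonds of that ring on the right.

Where the group sits: on the left, on C5, an end of the double bond C10-C5. C5 is next to C1, which is one end of the broken C1-O7, and C10 stands between C5 and C9, which is one end of the broken C9-C6. On the right, the group is on C5 of the benzene ring, next to C1, and meta to the methoxy group on C9.

The four numbers rest on the structures optimised at B3LYP-D3(BJ)/def2-SVP, on which the harmonic frequencies are computed at the same level; which member has the lower, that is the more negative, reaction energy is said only for differences above 1.0 kcal/mol; right-hand side less left-hand side, taken between the separate, relaxed molecules of the two sides: that is either member's reaction energy; the level B3LYP-D3(BJ)/def2-SVP and the gas phase are common to the four reaction energies; in the free energies the temperature is 298.15 K and each molecule is an ideal gas at 1 atm; where one molecule becomes two, vibration is traded for the free motion of a further molecule, and the entropy so gained puts the reaction energy in free energy below the electronic one.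

Taken in electronic energy, the reaction energy is -54.3 kcal/mol in the trifluoromethyl member's case and -52.0 kcal/mol in the methyl member's; the trifluoromethyl member's reaction energy is the lower of the two, by 2.3 kcal/mol.

In free energy the trifluoromethyl member shows a reaction energy of -67.6 kcal/mol, the methyl member one of -66.0 kcal/mol; the trifluoromethyl member's reaction energy is the lower of the two, by 1.6 kcal/mol.

On paper, the methyl member's reaction forwards and the trifluoromethyl member's backwards add up to an exchange, whose energy is the methyl member's reaction energy less the trifluoromethyl member's.

The shifts from electronic energy to free energy are -13.3 kcal/mol (the trifluoromethyl member) and -14.0 kcal/mol (the methyl member); the difference between the two changes by 0.7 kcal/mol, from +2.3 kcal/mol to +1.6 kcal/mol.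

Within the class (326 counted pairs from 245 reactions), by size, reaction energies shift by 13.4 kcal/mol in the median and differences change by 0.4 kcal/mol; eight in ten differences change by no more than 0.8 kcal/mol; ranking is possible in electronic energy for 247 pairs: in free energy the ranking comes out the same in 213, opposite in none, too close to call in 34; this pair is part of that count.

For a pair of the class that was not counted, estimate the difference in free energy by the one in electronic energy; eight times out of ten the two lie within 0.8 kcal/mol; in 213 of the 247 ranked pairs the lower member stays the same; single reaction energies are shifted at least twice as much, 13.4 kcal/mol against 0.4 kcal/mol in the median; the counts compare one setting with the other and give no verdict on the harmonic treatment.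

The rule, applied to this pair, misses by 0.7 kcal/mol, within the 0.8 kcal/mol allowed; and the trifluoromethyl member keeps the lower reaction energy from electronic energy to free energy.

How often such an estimate holds was counted on some computed cases of the class; for further cases it may hold less often.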